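In `CC(C)C[C:7](/[CH:8]=[N:3]/C)=[CH:6]/[O:1][C:5](C)=O>>CC(C)C/[C:7](=[CH:8]/[N:3](C)[C:5](C)=O)[CH:6]=[O:1]` the acetyl carbon C5 sits on O1 of the reactant, and the imine nitrogen N3 carries a methyl group. O1 stands on C6, which bears one hydrogen and is doubly bonded to C7. C7 carries an isobutyl group and is joined by a single bond to C8, the imine carbon, which bears one hydrogen and is doubly bonded to N3. The molecule is an open chain running O1, C6, C7, C8, N3, with an enol acetate at one end and a methyl imine at the other. In this step the acetyl group crosses from one end of the chain to the other: the new bond N3-C5 forms and O1-C5 breaks. Along the chain, C6-O1 rises to a double bond, C7-C6 drops to a single bond, C8-C7 rises to a double bond and N3-C8 drops to a single bond. The product is an aldehyde at C6 and an amide at N3, which now bears the acetyl and methyl groups.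

Of this reaction's class 36 reactions are computed by us and summarised on a card (the numbers of one class's reactions, counted together); each is, as drawn, a 1,5-shift of an acyl group from oxygen to nitrogen; without exception they start from a 3-(methylimino)prop-1-enyl carboxylate, carbonate, carbamate or thiocarbonate, a 3-(methylimino)prop-1-enyl acetate with a group at position 2, a 3-iminoprop-1-enyl acetate with a carbon group other than methyl on nitrogen, or a 3-(methylimino)prop-1-enyl carboxylate with methyl at position 1 (the carbon that bears oxygen) and a carbon group at position 3 (the imine carbon). At ωB97M-V/def2-TZVP//B3LYP-D3(BJ)/def2-SVP in the gas phase, all energies are electronic; a barrier counts from the minimum at the reactant end of the path. On the card the middle eight tenths of the barriers run from 7.3 kcal/mol to 15.5 kcal/mol, around a median of 10.2 kcal/mol. With each member left out in turn, the median of the others misses its barrier by 2.1 kcal/mol on the mean and comes within two kcal/mol for 58% of them. Estimated from the other members alone, this reaction's barrier is 10.1 kcal/mol. 11.4 kcal/mol is the barrier from this reaction's own calculation. Of the card's barriers eight in ten fill a range, and this one lies inside it. By 1.3 kcal/mol the estimate is too low: a miss smaller than the card's mean error, 2.1 kcal/mol. At the saddle point, in eight of ten of the card's reactions N3-C5 measures between 1.83 Å and 1.88 Å; the card's estimate is 1.84 Å, the calculated length 1.83 Å; in eight of ten of the card's reactions O1-C5 measures between 1.50 Å and 1.60 Å; the card's estimate is 1.54 Å, the calculated length 1.55 Å.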